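We have this on the board: `N#CC[N+:7](=[CH2:4])[CH-:3]/[CH:8]=[CH:6]\[CH3:2]>>N#CC[N:7]([CH3:4])/[CH:3]=[CH:8]\[CH:6]=[CH2:2]`. Let us read the left side slowly. N7 carries a cyanomethyl group, and it bears the formal positive charge. It is double-bonded to C4, a methylene end, and single-bonded to C3, which bears the formal negative charge. From C3 a chain runs through C8 and C6 to C2, a methyl carbon. So one reacting carbon sits on N7, the other sits on C6, and H2 is the atom that travels between them. As drawn, from left to right, this step is a [1,6] shift of hydrogen from a methyl group, cis to the dipole on the far carbon of the vinyl group, to the methylene end of a vinyl azomethine ylide, giving an N-methyl-1-aminodiene.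

One bond forms, H2-C4, and one breaks, H2-C2. In the drawing, C8-C3 rises to a double bond and C2-C6 rises to a double bond, while C6-C8 drops to a single bond and N7-C4 drops to a single bond. That leaves us with some open questions. How long are the two bonds to H2 at the saddle point? Has one of them come further than the other? Does H2 change its charge on the way across? And where on the path does the saddle point lie?

The optimised saddle point has H2-C4 at 1.56 Å and H2-C2 at 1.25 Å at the transition state. Bond orders are Wiberg bond orders in the IAO basis and charges are IAO charges, at B3LYP-D3(BJ)/def2-SVP. In those terms the structure shows a bond order of 0.31 for H2-C4 at the transition state and a bond order of 0.62 for H2-C2. H2-C4 has covered 29% of the way to its product bond order, and H2-C2 has covered 31% of the way to its product bond order. At the transition state, H2-C2 and H2-C4 are about equally far along. For the travelling atom we find H2 with a charge of 0.13 e at the reactant end of the path and H2 with a charge of 0.13 e at the transition state. As for the position, the transition state is early, and along the path the bonds change in one stage.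

Now, how high is the climb, and where does the step end? What follows is electronic energy at ωB97M-V/def2-TZVP on geometries from B3LYP-D3(BJ)/def2-SVP in the gas phase, with each barrier counted from the minimum at the reactant end of the path, wherever nothing else is named. The calculation gives a 5.2 kcal/mol barrier in electronic energy above the minimum at the reactant end of the path at ωB97M-V/def2-TZVP//B3LYP-D3(BJ)/def2-SVP in the gas phase. The step closes with a reaction energy of -29.4 kcal/mol in electronic energy between the minima at the two ends of the path at ωB97M-V/def2-TZVP//B3LYP-D3(BJ)/def2-SVP in the gas phase.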